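`O1[C@H](CO)[C@H]([C@@H](O)[C@@H]1n1c2c(cn1)cnc[n:9]2)O.C[CH2:7][Br:8]`

Bonds to track: N9-C7 forms and C7-Br8 breaks, in `O1[C@H](CO)[C@H]([C@@H](O)[C@@H]1n1c2c(cn1)cnc[n:9]2)O.C[CH2:7][Br:8]>>O1[C@@H](n2c3[n+:9](cncc3cn2)[CH2:7]C)[C@@H]([C@H](O)[C@H]1CO)O.[Br-:8]`. In kind, the step is a displacement of halide from an alkyl halide by a pyridine-type ring nitrogen.

Reading the drawing. The substrate is a fused bicycle, a five-membered ring sharing an edge with a six-membered ring. A separate five-membered ring containing oxygen, with two hydroxyl groups and a hydroxymethyl group, hangs on a nitrogen of the bicycle. N9 is bonded to two ring carbons: one bears a hydrogen, and the other is a fusion carbon bonded to the nitrogen carrying that oxygen ring. C7 is the methylene carbon of the bromoethane, carrying a methyl group, two hydrogens and Br8. In the product N9 bears the ethyl group and a formal positive charge, and Br8 is bromide with a formal negative charge.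

Open questions for the saddle point: how long are the two reacting bonds there? The computed structure has N9-C7 measuring 2.00 Å and C7-Br8 at 2.58 Å at the transition state. For comparison, the two outer structures have C7-Br8 measuring 1.96 Å at the reactant end and N9-C7 at 1.49 Å in the path's last minimum.

Which of the two bonds has changed further? Note for later: GFN2-xTB yielded charges and Wiberg bond orders. The saddle point carries an N9-C7 bond order of 0.34 in the transition state beside a C7-Br8 bond order of 0.50.

Which partner gives electrons? In the calculation, the substrate has given up charge at the transition state, and the bromoethane has taken up charge at the transition state.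

Last question: how high does the barrier lie? Structures and energies come from OrbMol v2, a neural network potential. Keep in mind that energies are gas-phase electronic energy, measured from the separated molecules, unless said otherwise. For this step the computation yields a 29.3 kcal/mol barrier. The barrier rests on a single initial conformer. The potential approximates ωB97M-V in def2-TZVPD.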